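What can be read from the drawings alone, before any number? Take `C[Se@@:9]([CH2:4][C:6](C(F)(F)C(F)(F)F)=[CH2:5])=[O:1]`. Se9 carries a methyl group, O1 and the methylene carbon C4. C4 is joined to C6, and C6 carries a pentafluoroethyl group and the methylene end C5 by a double bond. The partner `CC(C)(C)O[C:6](=[CH2:5])[CH2:4][Se@@:9](C)=[O:1]` has a tert-butoxy group in that place and differs in nothing else.

The step as drawn for the pentafluoroethyl member is `C[Se@@:9]([CH2:4][C:6](C(F)(F)C(F)(F)F)=[CH2:5])=[O:1]>>C[Se:9][O:1][CH2:5][C:6](C(F)(F)C(F)(F)F)=[CH2:4]`, and the tert-butoxy member undergoes the same change of bonds. C5-O1 forms and C4-Se9 breaks, while C6-C4 rises to a double bond and C5-C6 and O1-Se9 each drop to a single bond. The reacting atoms form a ring of five atoms at the transition state. The group that varies sits on C6, next to C4 and C5, each of which gains or loses a bond.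

What is to be made of that from the structures alone? The forecaster reasoned that the pentafluoroethyl group would pull density out of the C5-C6 double bond and make C5 a better target for O1. It reasoned that the tert-butoxy group would feed the double bond and leave C5 a poor acceptor. The forecaster argued that part of this conjugation should be lost at the saddle point. The forecaster concluded that the pentafluoroethyl member should have the lower barrier, and it guessed the size of the gap.

What follows is electronic energy at ωB97M-V/def2-TZVP on geometries from B3LYP-D3(BJ)/def2-SVP in the gas phase wherever nothing else is named, with each barrier counted from the reactant at its lowest located minimum. The blind forecast that the pentafluoroethyl member would have the lower barrier holds: the barrier in electronic energy above the reactant at its lowest located minimum at ωB97M-V/def2-TZVP//B3LYP-D3(BJ)/def2-SVP in the gas phase for the pentafluoroethyl member, 14.9 kcal/mol, is lower than that for the tert-butoxy member, 23.6 kcal/mol. The size of the gap comes next: the blind forecast of 3.0 kcal/mol for the gap by which the pentafluoroethyl member would lie below the other, both barriers taken in electronic energy above the reactant at its lowest located minimum at ωB97M-V/def2-TZVP//B3LYP-D3(BJ)/def2-SVP in the gas phase, came out 5.7 kcal/mol too small. Taken from one member to the other, the barrier in electronic energy above the reactant at its lowest located minimum at ωB97M-V/def2-TZVP//B3LYP-D3(BJ)/def2-SVP in the gas phase of the pentafluoroethyl member lies 8.7 kcal/mol below that of the tert-butoxy member. A sceptic asks next whether the difference hangs on the method. The barrier in electronic energy above the reactant at its lowest located minimum at B3LYP-D3(BJ)/def2-SVP in the gas phase for the tert-butoxy member, 13.4 kcal/mol, is higher than that for the pentafluoroethyl member, 7.2 kcal/mol.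

A barrier by itself leaves open how far each bond has come at the transition state, and that has to be known as well. By bond order is meant the Wiberg bond order in the IAO basis, at B3LYP-D3(BJ)/def2-SVP. Start with the bond that breaks, C4-Se9, on the carbon next to the varied group. The share of its change in bond order that C4-Se9 has made at the transition state of the pentafluoroethyl member, 40%, is smaller than that at the transition state of the tert-butoxy member, 51%. Then the bond that forms, C5-O1. The two members are about the same in the mean share of their change in bond order that the two forming and breaking bonds have made and the share of its change in bond order that C5-O1 has made, all at the transition state.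

How do the two bonds stand against each other inside each member? At the transition state of the tert-butoxy member, C5-O1 is less advanced than C4-Se9, while at the transition state of the pentafluoroethyl member, C4-Se9 and C5-O1 are about equally far along. How evenly do the bonds change? The synchronicity at the transition state of the pentafluoroethyl member, 0.95, is larger than that at the transition state of the tert-butoxy member, 0.76. And where does the step end? The reaction energy in electronic energy between the separate, relaxed molecules of the two sides at ωB97M-V/def2-TZVP//B3LYP-D3(BJ)/def2-SVP in the gas phase for the tert-butoxy member, -12.8 kcal/mol, and that for the pentafluoroethyl member, -13.8 kcal/mol, are about the same.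

One question remains: does the barrier go along with the share of its change that C4-Se9 has made at the transition state?

In this pair the lower barrier in electronic energy above the reactant at its lowest located minimum at ωB97M-V/def2-TZVP//B3LYP-D3(BJ)/def2-SVP in the gas phase goes with the smaller share of its change in bond order that C4-Se9 has made at the transition state.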